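A trimethylsilyl group and a vinyl group sit on the same carbon of this diazo compound: `C[Si](C)(C)[C:3]([CH:6]=[CH2:5])=[N+:4]=[N-:1]>>C[Si](C)(C)[C:3]1=[CH:6][CH2:5][N:1]=[N:4]1`. As drawn, from left to right, this step is a 1,5-electrocyclisation of a vinyldiazo compound to a 3H-pyrazole. In the reactant, C3 carries the silicon, N4 of the diazo unit and C6 of the vinyl group. The chain runs on from C6 to the methylene end C5, and from N4 to the terminal nitrogen N1; as drawn, N4 bears a formal positive charge and N1 a formal negative one. C5-N1 forms between the two open ends of this chain. C6-C3 rises to a double bond, C5-C6 drops to a single bond, and C3-N4 drops to a single bond. The neutral product has a new five-membered ring of C3, C6, C5, N1 and N4, in which C5 is a methylene carbon bonded to N1 and C3 bears the trimethylsilyl group beside its new double bond. On geometries from B3LYP-D3(BJ)/def2-SVP throughout: electronic energies in the gas phase, with barriers from the reactant at its lowest located minimum. Between M06-2X/def2-TZVP and ωB97M-V/def2-TZVP this step's barrier moves by -3.6 kcal/mol: from 32.3 kcal/mol to 28.7 kcal/mol. Its class, 65 steps computed alike, has a median of -3.4 kcal/mol for that change, with eight of ten from -3.8 kcal/mol to -3.0 kcal/mol: this step lies inside that span. What carries over to a next step computed alike is the barrier at M06-2X/def2-TZVP plus the class's median, with an allowance of 0.4 kcal/mol, as an estimate of the barrier at ωB97M-V/def2-TZVP: of the steps counted, eight of ten or more bear that out. This step's own barriers, 32.3 kcal/mol at M06-2X/def2-TZVP and 28.7 kcal/mol at ωB97M-V/def2-TZVP, differ by 3.6 kcal/mol; the class's median added gives a sum of 28.9 kcal/mol, 0.2 kcal/mol away: within the allowance. This step is one of the 65 steps counted.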